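`CC(=O)/[CH:9]=[N+:8](/C)[O-:7].COC(=O)CC[C:2]#[CH:3]>>COC(=O)CC[C:2]1=[CH:3][O:7][N:8](C)[C@@H:9]1C(C)=O`

`CC(=O)/[CH:9]=[N+:8](/C)[O-:7].C1COC(C[C:2]#[CH:3])O1>>CC(=O)[C@H:9]1[N:8](C)[O:7][CH:3]=[C:2]1CC1OCCO1`

Taken from left to right as drawn, each of the two reactions is a 1,3-dipolar cycloaddition of a nitrone to an alkyne.

The single change between the two structures is one group of the alkyne: the (methoxycarbonyl)methyl member has a (methoxycarbonyl)methyl group where the 1,3-dioxolan-2-yl member has a 1,3-dioxolan-2-yl group, a five-membered ring of two oxygens and three carbons, attached through the carbon between its oxygens. On the left-hand side of each reaction stand two molecules. The nitrone is the same in both: C9 carries an acetyl group and a hydrogen and is doubly bonded to N8, which bears a methyl group and O7, with a formal positive charge on N8 and a formal negative charge on O7. The alkyne is terminal: C3 carries a hydrogen, and C2 carries a methylene group to which the changed group is attached. On the right-hand side of each reaction stands one molecule, with a five-membered ring of C2, C3, O7, N8 and C9. Two bonds form, C9-C2 and O7-C3. C9-N8 drops to a single bond, the triple bond C2-C3 is a double bond in the ring, and the formal charges on N8 and O7 are gone. No bond breaks. The changed group stands further off from the atoms whose bonds change: one methylene carbon lies between it and C2, on the alkyne on the left-hand side and on the ring on the right-hand side.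

The reaction energies compared are electronic ones, for the gas phase; two reaction energies within 1.0 kcal/mol of each other are too close to call; otherwise the more negative one is named as the lower; either member's reaction energy is a difference between the separate, relaxed molecules of the two sides: right-hand side less left-hand side; the structures of reactants and products were optimised once, at B3LYP-D3(BJ)/def2-SVP, and both levels use them.

At B3LYP/def2-SVP, -39.8 kcal/mol is computed as the reaction energy of the (methoxycarbonyl)methyl member, -41.8 kcal/mol as that of the 1,3-dioxolan-2-yl member; the two differ by 2.0 kcal/mol, with the 1,3-dioxolan-2-yl member the lower.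

For the reaction energy at B3LYP-D3(BJ)/def2-SVP the calculation returns -49.9 kcal/mol for the (methoxycarbonyl)methyl member and -50.5 kcal/mol for the 1,3-dioxolan-2-yl member; neither is named as the lower, since 0.6 kcal/mol is too close to call.

Run the 1,3-dioxolan-2-yl member's reaction forwards and the (methoxycarbonyl)methyl member's backwards, on paper: the energy of that exchange is the 1,3-dioxolan-2-yl member's reaction energy less the (methoxycarbonyl)methyl member's.

The step from B3LYP/def2-SVP to B3LYP-D3(BJ)/def2-SVP changes the reaction energy of the (methoxycarbonyl)methyl member by -10.1 kcal/mol and that of the 1,3-dioxolan-2-yl member by -8.7 kcal/mol; that takes the difference from -2.0 kcal/mol to -0.6 kcal/mol: a change of 1.4 kcal/mol.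

Within the class (482 counted pairs from 461 reactions), one reaction energy shifts by 6.6 kcal/mol and a pair's difference by 0.6 kcal/mol (median sizes); in eight pairs out of ten the difference changes by 1.2 kcal/mol at most; 345 pairs can be ranked at B3LYP/def2-SVP, and at B3LYP-D3(BJ)/def2-SVP the ranking is unchanged in 291, reversed in 1 and lost, as too close, in 53; this pair was itself counted for the class.

In the case of one more pair from this class, the difference at B3LYP/def2-SVP is kept as the estimate at B3LYP-D3(BJ)/def2-SVP, with 1.2 kcal/mol either way covering eight cases out of ten; in 291 of the 345 ranked pairs the lower member stays the same; for a single reaction energy the median shift is 6.6 kcal/mol: at least twice a difference's 0.6 kcal/mol; agreement between the two settings is counted; the accuracy of either level is a separate matter.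

This pair's own difference changes by 1.4 kcal/mol between the two settings, outside the rule's 1.2 kcal/mol; at B3LYP/def2-SVP the lower reaction energy belongs to the 1,3-dioxolan-2-yl member; at B3LYP-D3(BJ)/def2-SVP the call is too close.

How often such an estimate holds was counted on some computed cases of the class; for further cases it may hold less often.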